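`COC[C:9](=[CH2:5])[CH2:1][S@@+:6](C)[CH-:4]C(=O)OC`

One bond has to be made, C5-C4, and one has to be broken, C1-S6, in the reaction `COC[C:9](=[CH2:5])[CH2:1][S@@+:6](C)[CH-:4]C(=O)OC>>COC[C:9]([CH2:5][C@@H:4](C(=O)OC)[S:6]C)=[CH2:1]`.

The step drawn here, read from left to right, is a [2,3]-sigmatropic rearrangement of an allylic sulfonium or ammonium ylide.

What is the reactant? It is a single molecule with a formal positive charge on S6 and a formal negative charge on C4. S6 carries three carbon substituents: a methyl group, C4 and the methylene carbon C1. C4 carries one hydrogen and a methyl ester group. C1 is joined to C9, which holds a methoxymethyl group and a double bond to the terminal methylene carbon C5. S6 is drawn as a stereocentre.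

What becomes of the alkene? C5-C9 drops to a single bond, and C9-C1 rises to a double bond.

What is new in the product? It is a neutral thioether. C4 now bears its hydrogen, the ester group, the methylthio group through S6 and the new bond to C5, and it is drawn as a stereocentre. C1 is now the terminal methylene carbon of the alkene.

B3LYP-D3(BJ)/def2-SVP, gas phase, for energies, geometries and harmonic frequencies alike; in this class one molecule passes through the saddle point, and both barriers count from the reactant at its lowest located minimum.

Vibrations keep half a quantum each even at absolute zero: the zero-point energy; its change on the way to the saddle point goes into the barrier.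

On this step a correction of -0.7 kcal/mol links the electronic barrier, 6.6 kcal/mol, to the barrier with zero-point energy, 5.9 kcal/mol.

A median correction of -0.9 kcal/mol comes from 67 counted steps of the class; the range -1.5 kcal/mol to -0.6 kcal/mol covers four of five; the step told here lies inside that range.

On a further step of the class take 0.9 kcal/mol off the electronic barrier and keep a margin of 0.6 kcal/mol: that held in at least four of five counted steps.

For this step the median correction gives 5.7 kcal/mol, the computed barrier 5.9 kcal/mol: a gap of 0.2 kcal/mol, inside the margin.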